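`c1c[n:5]ccc1C1CCC1.[CH2:9]1[O:6][O:2]1`

Let us look at what sits around the reacting atoms. N5 is the ring nitrogen of `c1cc(C2CCC2)ccn1`, with plain ring carbons on both sides of it and a cyclobutyl group on the ring carbon opposite. The other partner, `[CH2:9]1[O:6][O:2]1`, is a three-membered ring of one carbon and two oxygens. Its oxygens are O6 and O2, joined to each other and each to C9, and C9 bears nothing but hydrogens. We write the step as `c1c[n:5]ccc1C1CCC1.[CH2:9]1[O:6][O:2]1>>c1c[n+:5]([O-:6])ccc1C1CCC1.[CH2:9]=[O:2]`. The step drawn here, read from left to right, is an oxidation of a pyridine at nitrogen to its N-oxide by a dioxirane. N5-O6 forms, O6-O2 breaks and O6-C9 breaks, and O2-C9 rises to a double bond.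

From the structures one would expect N5 to attack O6 along the axis of O6-O2, with the electrons of that bond pushed onto O2. The forecaster judged N5 a less basic nucleophile than a saturated tertiary amine. The forecaster thought the cyclobutyl group would trim the barrier slightly. The forecaster mistakenly held that, with no substituents on C9, the peroxide ring should be as reactive as such a ring can be; electron-withdrawing groups such as fluorine on that carbon make a dioxirane more reactive still. On the forecaster's reasoning, a low barrier above the encounter complex would be the result. The forecaster reasoned that a large driving force would put the transition state early. At that point O6-C9 should still be essentially intact. The forecaster concluded that the path would run in two stages. N5-O6 would form with O6-O2 breaking, and then O6-C9 would break as a second stage.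

Now to the calculation: unless something else is named, an energy here is an electronic energy at B3LYP-D3(BJ)/def2-SVP in the gas phase and a barrier is counted from the complex of the two partners. Bond orders are Wiberg bond orders in the IAO basis. We put the pen on O6 and its neighbours N5, O2 and C9: at 1% of the stretch of the path in which the bonds change, the electronic energy at B3LYP-D3(BJ)/def2-SVP in the gas phase is 7.8 kcal/mol above the complex of the two partners, with N5-O6 at 2.23 Å (bond order 0.09), O6-O2 at 1.55 Å (0.88), O6-C9 at 1.37 Å (0.97).

Where does the transition state lie? The transition state is reached at 45% of the stretch of the path in which the bonds change. The blind forecast that the transition state would be early holds: early or late is judged here by the bond orders: on average the three forming and breaking bonds have come 37% of their way at the transition state (early under 40%, late over 60%), which makes it early; the place on the way, in per cent of the stretch, is a second measure.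

How high does that point stand? We get a barrier of 24.3 kcal/mol in electronic energy above the complex of the two partners at ωB97M-V/def2-TZVP//B3LYP-D3(BJ)/def2-SVP in the gas phase. Next to it stands a barrier of 15.8 kcal/mol in electronic energy above the complex of the two partners at B3LYP-D3(BJ)/def2-SVP in the gas phase. The blind forecast of 11.0 kcal/mol for the barrier in electronic energy above the complex of the two partners at B3LYP-D3(BJ)/def2-SVP in the gas phase proved 4.8 kcal/mol too low.

Do the bonds change together or one after the other? Along the path O6-O2 changes before O6-C9. O6-O2 is half changed at 41% of the stretch of the path in which the bonds change, and O6-C9 is half changed at 69% of that stretch. At N5, N5-O6 is half changed at 52% of that stretch. As to the sequence of N5-O6 and O6-C9, the blind forecast that N5-O6 would change before O6-C9 along the path has the numbers leaning its way: they put N5-O6 ahead, though not by enough on every measure for a firm call. Taking the path as a whole, the forecast that the path would run in two stages does not hold: the path runs in one stage.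

Now the pen goes to O6-C9 and O6-O2: at 73% of the stretch of the path in which the bonds change, the electronic energy at B3LYP-D3(BJ)/def2-SVP in the gas phase is 2.2 kcal/mol below the complex of the two partners, with N5-O6 at 1.45 Å (bond order 1.01), O6-O2 at 2.22 Å (0.12), O6-C9 at 1.68 Å (0.46). The path goes on beyond the point at 73% of that stretch: the energy there is still 34.5 kcal/mol above the minimum at the product end of the path. We find a -36.7 kcal/mol reaction energy in electronic energy between the minima at the two ends of the path at B3LYP-D3(BJ)/def2-SVP in the gas phase.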